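What does the step `O/[N:5]=[CH:6]\[C:1](=[O:8])[NH2:4]>>O[N:5]([CH:6]=[C:1]=[O:8])[NH2:4]` do to its atoms, and how high is its barrier? An amide group and an oxime group are joined directly in the reactant `[NH2:4][C:1](=[O:8])/[CH:6]=[N:5]\O`, through the C1-C6 bond. C1 is the amide carbon: it bears the doubly bonded O8 and the amino nitrogen N4, and N4 carries two hydrogens. C6 carries one hydrogen and a double bond to N5, and N5 bears the hydroxyl group of the oxime. What changes in this step is this: a nitrogen-nitrogen bond forms, a carbon-nitrogen bond breaks, a carbon-carbon single bond becomes a double bond and a carbon-nitrogen double bond becomes a single bond; the class of this step holds steps that start from one molecule, taken from a public data set and computed anew, that share one pattern of such changes with it. The sorting looks at the changing bonds and at which of them share an atom, at nothing beyond in the molecule; the members hold up to 9 non-hydrogen atoms. The amino group passes from the amide carbon to the oxime nitrogen, with both of its hydrogens: C1-N4 breaks and N4-N5 forms in the same step. C6-N5 drops to a single bond, and C1-C6 rises to a double bond. At the saddle point four of the five labelled atoms form a ring, made up of C1, C6, N5 and N4, and O8 lies outside it. The product `[NH2:4][N:5](O)[CH:6]=[C:1]=[O:8]` is a ketene in which C1 now bears C6 and O8 alone, each through a double bond. Its N5 holds three single-bonded neighbours: the amino nitrogen N4, the hydroxyl oxygen and C6. On geometries from B3LYP-D3(BJ)/def2-SVP throughout: electronic energies in the gas phase, with barriers from the minimum at the reactant end of the path. The barrier of this step: 88.3 kcal/mol at B3LYP/def2-SVP; 88.1 kcal/mol at B3LYP-D3(BJ)/def2-SVP; the move, -0.2 kcal/mol. Over 67 steps of the class, computed alike, that change has a median of -0.4 kcal/mol; its middle eight tenths run from -1.0 kcal/mol to 0.0 kcal/mol: this step lies inside that span. In the median the class hardly moves, by -0.4 kcal/mol: what matters is the allowance; for a next step computed alike expect the barrier at B3LYP-D3(BJ)/def2-SVP within 0.6 kcal/mol of its barrier at B3LYP/def2-SVP plus the class's median: in the class itself that held for eight of ten or more of the steps. With nothing added this step's barriers at B3LYP/def2-SVP and at B3LYP-D3(BJ)/def2-SVP lie 0.2 kcal/mol apart; the sum with the median, 87.9 kcal/mol, is 0.2 kcal/mol off, within the allowance. This step belongs to the 67 steps counted.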